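The cyclobutyl member: `Cl[C:4]([CH:10]=[C:6]=[O:7])=[O:1].C1CC([CH:3]=[O:9])C1>>Cl[C:4]1=[CH:10][C:6](=[O:7])[O:9][C@H:3](C2CCC2)[O:1]1`. The 1,3-dioxolan-2-yl member: `Cl[C:4]([CH:10]=[C:6]=[O:7])=[O:1].C1COC([CH:3]=[O:9])O1>>Cl[C:4]1=[CH:10][C:6](=[O:7])[O:9][C@@H:3](C2OCCO2)[O:1]1`.

One class holds both reactions shown: taken from left to right as drawn, either one is a [4+2] cycloaddition of an alpha-oxoketene with a carbonyl compound to a 1,3-dioxin-4-one.

One group is changed: the cyclobutyl member carries a cyclobutyl group on C3, the 1,3-dioxolan-2-yl member a 1,3-dioxolan-2-yl group there. Each left-hand side holds two molecules. One is the same alpha-oxoketene in both members: C4 carries chlorine, is double-bonded to O1 and is joined to C10, and C10 is double-bonded to C6, which is double-bonded to O7. The other is the aldehyde, with C3 double-bonded to O9. Each right-hand side holds one molecule, with a six-membered ring running O1, C3, O9, C6, C10, C4. It has two bonds that the left-hand side lacks: O1-C3 and C6-O9. No bond is gone outright; O1-C4, C10-C6 and C3-O9 each drops to a single bond, and C4-C10 rises to a double bond. The changed group is attached directly to C3 on both sides, so it sits on an atom whose bonds change: the aldehyde carbon on the left, the ring carbon between O1 and O9 on the right.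

One definition serves both members: right-hand side less left-hand side, taken between the separate, relaxed molecules of the two sides; the level B3LYP-D3(BJ)/def2-SVP and electronic energy are common to the four reaction energies; reaction energies are ranked with their signs, the more negative being the lower, and not ranked at 1.0 kcal/mol or less apart; structures are not part of the comparison: reactants and products are the gas-phase ones in both media.

The cyclobutyl member's reaction energy in the gas phase amounts to -22.7 kcal/mol, the 1,3-dioxolan-2-yl member's to -25.3 kcal/mol: a difference of 2.6 kcal/mol, and the 1,3-dioxolan-2-yl member lies lower.

For the reaction energy in a conductor-like polarizable continuum model of toluene the calculation returns -21.7 kcal/mol for the cyclobutyl member and -23.9 kcal/mol for the 1,3-dioxolan-2-yl member; the two differ by 2.2 kcal/mol, with the 1,3-dioxolan-2-yl member the lower.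

The difference, the 1,3-dioxolan-2-yl member's reaction energy less the cyclobutyl member's, is what a formal exchange would cost or give: the 1,3-dioxolan-2-yl member's reaction forwards together with the cyclobutyl member's backwards.

As the medium changes, the cyclobutyl member's reaction energy shifts by +1.0 kcal/mol, the 1,3-dioxolan-2-yl member's by +1.4 kcal/mol; the difference was -2.6 kcal/mol and becomes -2.2 kcal/mol: a change of 0.4 kcal/mol.

From 468 reactions of this class 824 pairs were formed and counted: the median shift of a reaction energy is 0.9 kcal/mol in size, the median change of a difference 0.3 kcal/mol; eight in ten differences change by 0.6 kcal/mol or less; a lower member can be named in the gas phase in 551 pairs: in the conductor-like model of toluene the same member is lower in 524, the other in none, and the call is too close in 27; this pair is part of that count.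

Looking ahead to the next pair of this class, the difference in the gas phase serves as the estimate in the conductor-like model of toluene, to within 0.6 kcal/mol eight times out of ten; the ranking is kept in 524 of 551 ranked pairs; for a single reaction energy the median shift is 0.9 kcal/mol, two times the difference's 0.3 kcal/mol or more; the 0.6 kcal/mol reflects how the differences scatter, not how accurate the continuum model is.

Held against that rule, this pair's difference changes by 0.4 kcal/mol, within the rule's 0.6 kcal/mol; in the gas phase as in the conductor-like model of toluene, the lower reaction energy belongs to the 1,3-dioxolan-2-yl member.

How often such an estimate holds was counted on some computed cases of the class; for further cases it may hold less often.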